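Look at what is drawn on the board: `CC/[CH:2]=[CH:6]\[O:5][CH2:8][C:4]#[CH:7]>>CC[C@H:2]([CH:7]=[C:4]=[CH2:8])[CH:6]=[O:5]`. Which groups sit at the reacting atoms? An ethyl group hangs on C2, one carbon of the alkene. Its partner C6 carries one hydrogen and the ether oxygen O5. O5 is joined to the methylene carbon C8, and C8 carries the alkyne carbon C4, whose partner C7 is a terminal carbon with one hydrogen.

What has to happen? The new bond C2-C7 forms and O5-C8 breaks. Around them, C2-C6 drops to a single bond and C6-O5 rises to a double bond, while C4-C7 drops to a double bond and C8-C4 rises to a double bond. The reacting atoms form a ring of six atoms at the transition state. As drawn, from left to right, this step is a propargyl Claisen-type [3,3]-sigmatropic rearrangement to an allene.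

What would you expect from these structures alone? The forecaster reasoned that the terminal alkyne is unactivated and that simple alkyl substitution would do little to bring the barrier down. It expected a slow thermal process. For the driving force, one would expect a strong carbonyl double bond and a new carbon-carbon single bond to repay the carbon-oxygen single bond and the carbon-carbon double bond that go. The forecaster reasoned that converting an alkyne into a less stable allene would be a real penalty. One would still expect a clearly exothermic step.

Before any energy, one convention: what follows is electronic energy at ωB97M-V/def2-TZVP on geometries from B3LYP-D3(BJ)/def2-SVP in the gas phase wherever nothing else is named, with each barrier counted from the reactant at its lowest located minimum. How high is the climb? The calculation gives a barrier of 31.2 kcal/mol in electronic energy above the reactant at its lowest located minimum at ωB97M-V/def2-TZVP//B3LYP-D3(BJ)/def2-SVP in the gas phase. On that height, the blind forecast of 31.0 kcal/mol for the barrier in electronic energy above the reactant at its lowest located minimum at ωB97M-V/def2-TZVP//B3LYP-D3(BJ)/def2-SVP in the gas phase was 0.2 kcal/mol too low, which counts as a hit.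

Is that the only number you could quote for this saddle point? Go through the kinds of energy one at a time. Next in line comes a barrier of 29.6 kcal/mol in electronic energy with zero-point energy above the reactant at its lowest located minimum at ωB97M-V/def2-TZVP//B3LYP-D3(BJ)/def2-SVP in the gas phase. Enthalpy then shows a barrier of 29.1 kcal/mol in enthalpy above the reactant at its lowest located minimum at ωB97M-V/def2-TZVP//B3LYP-D3(BJ)/def2-SVP in the gas phase. Free energy enters with a barrier of 31.5 kcal/mol in free energy (harmonic, 1 atm) above the reactant at its lowest located minimum at ωB97M-V/def2-TZVP//B3LYP-D3(BJ)/def2-SVP in the gas phase. Treating the low modes after Grimme brings a barrier of 30.5 kcal/mol in free energy (low modes after Grimme, 1 atm) above the reactant at its lowest located minimum at ωB97M-V/def2-TZVP//B3LYP-D3(BJ)/def2-SVP in the gas phase. And what is a standard state? The standard state names the reference concentration of dissolved species, or the reference pressure of a gas, at which a free energy is quoted. Change it and you read a barrier of 31.5 kcal/mol in free energy (harmonic, 1 M) above the reactant at its lowest located minimum at ωB97M-V/def2-TZVP//B3LYP-D3(BJ)/def2-SVP in the gas phase and a barrier of 30.5 kcal/mol in free energy (low modes after Grimme, 1 M) above the reactant at its lowest located minimum at ωB97M-V/def2-TZVP//B3LYP-D3(BJ)/def2-SVP in the gas phase.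

From where is the count made? The minimum at the reactant end of the path is a starting point of its own, and it carries a barrier of 31.2 kcal/mol in electronic energy above the minimum at the reactant end of the path at ωB97M-V/def2-TZVP//B3LYP-D3(BJ)/def2-SVP in the gas phase.

Where does the step lead? The path ends with a reaction energy of -22.8 kcal/mol in electronic energy between the minima at the two ends of the path at ωB97M-V/def2-TZVP//B3LYP-D3(BJ)/def2-SVP in the gas phase. The geometry method gives a reaction energy of -24.5 kcal/mol in electronic energy between the minima at the two ends of the path at B3LYP-D3(BJ)/def2-SVP in the gas phase. The relaxed molecules show a reaction energy of -23.3 kcal/mol in electronic energy between the separate, relaxed molecules of the two sides at ωB97M-V/def2-TZVP//B3LYP-D3(BJ)/def2-SVP in the gas phase. The blind forecast of -16.0 kcal/mol for the reaction energy in electronic energy between the separate, relaxed molecules of the two sides at ωB97M-V/def2-TZVP//B3LYP-D3(BJ)/def2-SVP in the gas phase was 7.3 kcal/mol too high.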